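Reading the groups off the drawing in `C[C+]([CH:3]=[CH2:1])[C:7](c1ccccc1)=[CH2:8]>>CC1=[C:7](c2ccccc2)[CH2:8][CH2:1][CH+:3]1`, I start with the two carbons that end up joined. C1 and C8 are both bare methylene ends, each with two hydrogens and no substituent. Next to C1 stands C3, which carries one hydrogen. Next to C8 stands C7, which carries the phenyl group and no hydrogen. Between C3 and C7 sits an unlabelled carbon that bears the methyl group and the formal positive charge.

So the reactant `[CH2:1]=[CH:3][C+](C)[C:7](=[CH2:8])c1ccccc1` is an open chain of five carbons: C1, C3, the methyl-bearing carbon, C7, C8. A double bond is drawn at each side of the cationic centre, C1-C3 on one side and C7-C8 on the other. The two substituents of the chain are the methyl group in the middle and the phenyl group one carbon along from it.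

As drawn, from left to right, this step is a 4 pi electrocyclic ring closure of a pentadienyl cation.

Now the account of the change, atom by atom. The new bond is C1-C8, joining the two methylene ends, and it closes the chain on itself. No bond is marked as breaking. C1-C3 drops to a single bond, and C7-C8 drops to a single bond. In the drawing, the remaining double bond now lies between C7 and the methyl-bearing carbon, and the formal positive charge has moved to C3.

The product `CC1=[C:7](c2ccccc2)[CH2:8][CH2:1][CH+:3]1` has a ring of five carbons. Going round it from the methyl-bearing carbon, the atoms are C7, C8, C1 and C3, and then the methyl-bearing carbon again. C1 and C8 are neighbouring methylene groups in the product. C3 keeps its one hydrogen and is the cationic centre, flanked by C1 on one side and the methyl-bearing carbon on the other. C7 keeps its phenyl group, and the methyl group stays where it was, so both substituents sit on the two carbons of the ring double bond. Every hydrogen stays on its carbon, and the phenyl ring stays as drawn. The question for these notes is how far C1-C8 has come at the saddle point of this closure, and where this step stands among its class.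

Energies are electronic, at B3LYP-D3(BJ)/def2-SVP in the gas phase, counted from the minimum at the reactant end of the path; how far a bond has come means the share made of its change in Wiberg bond order between the path's two ends. This step's barrier is 3.4 kcal/mol and its reaction energy -35.1 kcal/mol. At the saddle point C1-C8 measures 2.42 Å (bond order 0.30). At the saddle point the forming bond has come 23% of its way; its class, 180 steps computed alike, has a median of 29%, with eight of ten from 21% to 43%: this step lies inside that span. Of these steps the half with a reaction energy of -21.1 kcal/mol or under has its saddle points at a median of 25%, the other half at 38%: in this class the bonds have come less far at the saddle points of the more downhill steps; this step is of the more downhill half. Three classes, computed alike and ordered by their median reaction energies, each with that median and, behind it, the median of how far the bonds have come at its saddle points: a 1,3-dipolar cycloaddition of an azomethine ylide to an alkyne, 126 steps: -67.5 kcal/mol, 21%; this step's class, 180 steps: -21.1 kcal/mol, 29%; a retro-hetero-Diels-Alder loss of carbon dioxide from a 3,6-dihydro-2-pyranone to a diene, 494 steps: -0.4 kcal/mol, 53%. Eight of ten or more of the steps of this step's class keep within 14 points of its median; allow for as much on a next step of the class; less far the more downhill that next step is.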